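`FC(F)[N+:2]([BH3-:3])=[CH2:5]>>FC(F)[N:2]([BH2:3])[CH3:5]`

`COc1ccc([N+:2]([BH3-:3])=[CH2:5])cc1>>COc1ccc([N:2]([BH2:3])[CH3:5])cc1`

As drawn, from left to right, either reaction is a hydride shift from boron to carbon in the Lewis adduct of a borane and an imine.

Common to the difluoromethyl member and the 4-methoxyphenyl member is the reacting core. A boron atom, B3, bears three hydrogens, one of them H3, and is bonded to the imine nitrogen N2, which is joined by a double bond to the methylene carbon C5. As drawn, N2 carries a formal positive charge and B3 a formal negative charge. In each reaction the H3-C5 bond forms and the B3-H3 bond breaks, and C5-N2 drops to a single bond. The one group that is changed is the third substituent on N2: a difluoromethyl group in the difluoromethyl member, a 4-methoxyphenyl group in the 4-methoxyphenyl member. It sits directly on N2, an atom of the C5-N2 bond, and its own bond to N2 neither forms nor breaks. In the 4-methoxyphenyl group, the methoxy group stands on the ring carbon opposite the one bonded to N2. Each product is a neutral aminoborane: N2 carries the changed group, a methyl group that contains C5 and H3, and B3, which keeps two hydrogens.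

The geometries come from B3LYP-D3(BJ)/def2-SVP for both levels; the two barriers have the same kind of zero: the reactant at its lowest located minimum; every barrier below is an electronic energy in the gas phase; two barriers that lie 1.0 kcal/mol or less apart count as too close to call.

For the difluoromethyl member the barrier at B3LYP-D3(BJ)/def2-SVP is 24.3 kcal/mol, for the 4-methoxyphenyl member it is 28.0 kcal/mol; between the two lies a gap of 3.7 kcal/mol, the difluoromethyl member being the lower.

The difluoromethyl member comes to a barrier of 24.0 kcal/mol at B3LYP-D3(BJ)/def2-TZVP, the 4-methoxyphenyl member to one of 28.2 kcal/mol: the two lie 4.2 kcal/mol apart, and the difluoromethyl member has the lower barrier.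

The barriers move by -0.3 kcal/mol for the difluoromethyl member and by +0.2 kcal/mol for the 4-methoxyphenyl member between B3LYP-D3(BJ)/def2-SVP and B3LYP-D3(BJ)/def2-TZVP: the gap (the 4-methoxyphenyl member's barrier less the difluoromethyl member's) goes from +3.7 kcal/mol to +4.2 kcal/mol and so moves by 0.5 kcal/mol.

Across 130 counted pairs of 95 reactions in this class, a single barrier moves by a median of 0.3 kcal/mol, the gap of a pair by a median of 0.3 kcal/mol, signs left aside; eight of ten gaps stay within 0.5 kcal/mol; where the gap is called at B3LYP-D3(BJ)/def2-SVP, in 83 pairs, the order holds at B3LYP-D3(BJ)/def2-TZVP in 80, turns in none and is too close to call in 3; this pair is one of those counted.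

For a further pair of this class, carry the gap over from B3LYP-D3(BJ)/def2-SVP to B3LYP-D3(BJ)/def2-TZVP unchanged and allow 0.5 kcal/mol, which covers eight cases of ten; a barrier by itself moves by 0.3 kcal/mol in the median, no further than a gap (0.3 kcal/mol); these numbers are on the change of level alone, not on how true either level is.

For this pair the gap's move is 0.5 kcal/mol: within the 0.5 kcal/mol that covers eight cases of ten; the pair's order holds: the difluoromethyl member has the lower barrier at B3LYP-D3(BJ)/def2-SVP and at B3LYP-D3(BJ)/def2-TZVP.

How often such an estimate holds was counted on some computed cases of the class; for further cases it may hold less often.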